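Notes on one oxygen transfer. The forecaster had the structures, the bonds that change, the level and the medium, and it had no number from the calculation: no energy, no length, no bond order.

The step as drawn: `C/[CH:10]=[CH:1]/Br.CC(C)[C:6](=[O:3])[O:2][OH:9]>>C[C@H:10]1[C@H:1](Br)[O:9]1.CC(C)[C:6]([OH:3])=[O:2]`.

As drawn, from left to right, this step is an epoxidation of an alkene by a peracid (the Prilezhaev reaction).

Partner A is `C/[CH:10]=[CH:1]/Br`, which bears C1 and C10, and partner B is `CC(C)[C:6](=[O:3])[O:2][OH:9]`, which bears O2, O3, H9, C6 and O9.

Reading the drawing: C10 bears the methyl group, C1 bears the bromine, and C6 bears the isopropyl group. O9 is the outer oxygen of the peroxide chain and carries H9. C10-O9, C1-O9 and H9-O3 form, while O9-H9 and O9-O2 break. The drawn product holds a three-membered ring of two carbons and one oxygen.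

The forecaster reasoned that the methyl group would help the attack by the oxygen and that the bromine would hinder it. It thought the two effects would partly cancel, leaving partner A somewhat less reactive than a simple alkylated alkene. The isopropyl group was thought to make partner B a little less electrophilic. The forecaster concluded that the barrier above the complex would come out on the upper side.

For the transition state, the forecaster expected O9-O2 to be stretched and still partly intact. It expected H9 to have moved only part of the way to O3, with O9-H9 still short and the H9-O3 contact still long. The forecaster concluded that the transition state would be early, since the main bond changes should be only modestly advanced and the geometry should still look like the complex.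

Now the calculation. The level is ωB97M-V/def2-TZVP//B3LYP-D3(BJ)/def2-SVP in the gas phase, the energies are given in electronic energy with zero-point energy and a barrier is counted from the complex of the two partners, unless something else is named.

Energy comes first. Across the whole step the calculation has a -53.8 kcal/mol reaction energy between the minima at the two ends of the path, in electronic energy with zero-point energy at ωB97M-V/def2-TZVP//B3LYP-D3(BJ)/def2-SVP in the gas phase.

For the cost of getting the partners into shape, the 3.1 kcal/mol of electronic energy to distort partner A, the 28.4 kcal/mol of electronic energy to distort partner B and the electronic interaction energy of -17.0 kcal/mol between them add up to the barrier of 14.5 kcal/mol in electronic energy above the separated molecules at B3LYP-D3(BJ)/def2-SVP in the gas phase.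

The height of the step comes out as a 30.1 kcal/mol barrier above the complex of the two partners, in electronic energy with zero-point energy at ωB97M-V/def2-TZVP//B3LYP-D3(BJ)/def2-SVP in the gas phase.

The blind forecast of 18.0 kcal/mol for the barrier in electronic energy with zero-point energy above the complex of the two partners at ωB97M-V/def2-TZVP//B3LYP-D3(BJ)/def2-SVP in the gas phase proved 12.1 kcal/mol too low.

The saddle point itself has a single imaginary frequency of 459i cm-1. C10-O9 makes up 43% of the stretching of the several forming and breaking bonds in the imaginary mode, and O9-O2 makes up 31% of the stretching of the several forming and breaking bonds in the imaginary mode.

Next the geometry, starting at the peroxide link. The optimised structure has O9-O2 measuring 1.43 Å at the reactant end of the path and O9-O2 measuring 1.87 Å at the transition state.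

The forecast of 1.88 Å for O9-O2 proved 0.01 Å too long, which counts as a hit.

At the proton's landing site the computed structure shows H9-O3 measuring 1.61 Å.

The forecast of 1.55 Å for H9-O3 proved 0.06 Å too short, which counts as a hit.

The bond the proton starts from has O9-H9 measuring 0.99 Å at the reactant end of the path and O9-H9 measuring 1.02 Å at the transition state. At the two carbons, C10-O9 at the transition state, 1.91 Å, is shorter than C1-O9, 2.19 Å.

Now for how far each bond has come. By bond order is meant the Wiberg bond order in the IAO basis, by charge the IAO charge, at B3LYP-D3(BJ)/def2-SVP.

The two carbons again: the bond order of C1-O9 at the transition state, 0.26, is smaller than that of C10-O9, 0.39. On the peroxide side, the bond order of O9-H9 at the transition state, 0.70, is larger than that of O9-O2, 0.48.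

Partner A has given up 0.33 e of charge at the transition state, and partner B has taken up 0.33 e of charge at the transition state. O2 carries a charge of -0.16 e on O2 at the reactant end of the path and a charge of -0.35 e on O2 at the transition state.

As for the sequence, along the path the bonds change in one stage, and along the path H9-O3 and O9-H9 change together.

Bond by bond, O9-O2 has covered 50% of the way to its product bond order at the transition state, and C10-O9 has covered 44% of the way to its product bond order. C1-O9 has covered 27% of the way to its product bond order, and H9-O3 has covered 15% of the way to its product bond order. O9-H9 has covered 12% of the way to its product bond order, and the several forming and breaking bonds have made 30% of their change in bond order on average.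

The blind forecast that the transition state would be early holds: this is an early transition state.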